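Question: which bonds change in this step, and between which named atoms? The reacting atoms carry their groups as drawn in `[BH3-:6][NH3+:4].C[C@H](c1ccc(F)cc1)[CH:9]=[O:1]>>[BH2:6][NH2:4].C[C@H](c1ccc(F)cc1)[CH2:9][OH:1]`. The step drawn here, read from left to right, is a transfer of two hydrogens from an amine borane to a carbonyl group. In the amine borane `[BH3-:6][NH3+:4]`, B6 and N4 are bonded to each other; B6 bears three hydrogens, H6 among them, and a formal negative charge, and N4 bears three hydrogens, H4 among them, and a formal positive charge. The aldehyde `C[C@@H]([CH:9]=[O:1])c1ccc(F)cc1` has C9 double-bonded to O1, and C9 bears one hydrogen. The remaining bond of C9 runs to a carbon that carries a methyl group, a hydrogen and a para-fluorophenyl ring. H4 passes from N4 to O1: H4-N4 breaks and H4-O1 forms. H6 passes from B6 to C9: B6-H6 breaks and H6-C9 forms. C9-O1 drops to a single bond. The products are drawn neutral: in `[BH2:6][NH2:4]`, B6 and N4 each bear two hydrogens, and in the alcohol `C[C@@H]([CH2:9][OH:1])c1ccc(F)cc1`, C9 bears two hydrogens and O1 bears the former H4. A barrier is counted from the separated molecules; the level is B3LYP-D3(BJ)/def2-SVP throughout, and the kind of energy is electronic; no structure was relaxed in a solvent model: each such model acts on the gas-phase geometries as they are. This step's barrier is 6.3 kcal/mol in a conductor-like polarizable continuum model of acetonitrile and 7.5 kcal/mol in the SMD (solvation model based on density) continuum model of acetonitrile; that makes a shift of +1.2 kcal/mol. With 292 steps of this class counted, the median shift of the barrier is +1.4 kcal/mol; eight of ten lie between +1.1 kcal/mol and +1.6 kcal/mol; this step is one of the counted; it lies within that span. Should a further step of the class come up, the barrier in the conductor-like model of acetonitrile plus 1.4 kcal/mol serves as the estimate of the one in the SMD model of acetonitrile, plus or minus 0.3 kcal/mol, the span's greatest distance from the median; the margin tells how well the one model's barrier can stand in for the other's, nothing on either model's accuracy. Taking this step as the case, 6.3 kcal/mol plus 1.4 kcal/mol is 7.7 kcal/mol, and the calculation in the SMD model of acetonitrile has 7.5 kcal/mol, a distance of 0.2 kcal/mol, inside the margin; with nothing added the gap would be 1.2 kcal/mol.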